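The forecaster could see the structures and the bonds that change, along with the level and the medium, and it could see no number of the calculation. The step as drawn is `C[N:6](C)[CH2:8][CH2:4][C:3]#N>>[CH2:4]=[CH2:8].C[N:6](C)[C:3]#N`.

What do the structures show? In `C[N:6](C)[CH2:8][CH2:4][C:3]#N` the nitrogen N6 carries two methyl groups and is joined to the methylene carbon C8. C8 is joined to a second methylene carbon, C4, and C4 is joined to C3, the carbon of the cyano group. Across the arrow C4-C3 breaks, C8-N6 breaks and N6-C3 forms, while C8-C4 rises to a double bond. The cyano group ends up on the nitrogen in `C[N:6](C)[C:3]#N`, and the two methylene carbons leave as `[CH2:4]=[CH2:8]`. N6, C8, C4 and C3 are the reacting atoms, and at the transition state they form a ring of four atoms.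

How high should such a step be? The forecaster reasoned that a four-centre shift with two single bonds cleaving should have no favourable orbital pathway. The forecaster thought that the lone pair on N6 could begin to reach the electrophilic nitrile carbon during the cleavage. The two methyl groups should strengthen that attack, and they should ease the partial positive charge on the stretching bond. The cyano group was thought to ease the negative charge developing at C4. The forecaster concluded that these polar contributions should keep the barrier below bond-dissociation magnitude, and it guessed a figure accordingly.

What should the saddle point look like? The forecaster expected C8-N6 to be substantially stretched there. It expected N6-C3 to be largely formed already, because the attack of the lone pair should lead the fragmentation. The forecaster concluded that the breaking bonds should be advanced and the forming bond partly made, so the transition state should be central.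

What kind of path does the calculation describe? The saddle point between the two ends has a single imaginary frequency of 437i cm-1, and the path has a single stage.

How much energy does the step cost? For this step, barriers are counted from the minimum at the reactant end of the path; unless something else is named they are given in electronic energy, in the gas phase, at M06-2X/def2-TZVP//B3LYP-D3(BJ)/def2-SVP. The overall change is a reaction energy in electronic energy between the minima at the two ends of the path at M06-2X/def2-TZVP//B3LYP-D3(BJ)/def2-SVP in the gas phase that comes to 23.9 kcal/mol. The climb to the saddle point comes out as an 82.5 kcal/mol barrier in electronic energy above the minimum at the reactant end of the path at M06-2X/def2-TZVP//B3LYP-D3(BJ)/def2-SVP in the gas phase. The blind forecast of 64.0 kcal/mol for the barrier in electronic energy above the minimum at the reactant end of the path at M06-2X/def2-TZVP//B3LYP-D3(BJ)/def2-SVP in the gas phase came out 18.5 kcal/mol too low.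

How stretched are the bonds at the saddle point? The optimised structure has C8-N6 at 1.44 Å at the reactant end of the path and C8-N6 at 2.16 Å at the transition state. The forecast of 2.15 Å for C8-N6 came out 0.01 Å too short, which counts as a hit. For the new bond, the computed geometry has N6-C3 at 1.33 Å at the product end of the path and N6-C3 at 1.48 Å at the transition state. The forecast of 1.95 Å for N6-C3 came out 0.47 Å too long. The third bond shows C4-C3 at 1.46 Å at the reactant end of the path and C4-C3 at 1.75 Å at the transition state.

Which bonds carry the motion over the saddle point? At the nitrile carbon, of the stretching of the three forming and breaking bonds in the imaginary mode, C4-C3 makes up 57%. On the side of the methylene carbon C8, of the stretching of the three forming and breaking bonds in the imaginary mode, C8-N6 makes up 38%. For the new bond, of the stretching of the three forming and breaking bonds in the imaginary mode, N6-C3 makes up 6%.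

How far has each bond come at the saddle point? Here the charges are IAO charges and the bond orders are of Wiberg's kind, in the IAO basis, at B3LYP-D3(BJ)/def2-SVP. In these terms the structure has N6-C3 with a bond order of 0.88 at the transition state, C4-C3 with a bond order of 0.62 and C8-N6 with a bond order of 0.37. Between the two methylene carbons stands C8-C4 with a bond order of 1.28. The bond order of C8-N6 at the transition state, 0.37, is smaller than that of C4-C3, 0.62. N6-C3 has made 73% of its change in bond order at the transition state, and C4-C3 has made 42% of its change in bond order. C8-N6 has made 64% of its change in bond order. Along the path N6-C3 changes before C4-C3. On average the three forming and breaking bonds stand at 60% of their change in bond order at the transition state. The blind forecast that the transition state would be central holds: the saddle point is central.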